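Here is the reaction you are given: `[CH:3](/c1ccccc1)=[CH:7]\C(=O)Oc1ccc(cc1)C#N.[CH:6]1=[CH:5][CH:4]=[CH:2]C1.N(c1c(c(=O)c1Nc1ccccc1)=O)c1ccccc1>>c1cc(C#N)ccc1OC([C@@H:7]1[C@H:3]([C@H:2]2[CH:4]=[CH:5][C@@H:6]1C2)c1ccccc1)=O.O=c1c(c(Nc2ccccc2)c1Nc1ccccc1)=O`. The forecaster thought that the cyclopentadiene would add across the carbon-carbon double bond of an activated ester, with the squaramide unchanged overall. The forecaster had the drawings, the bonds that change, the method and what was asked, and no number.

Now read the labels with me. C3 carries the phenyl group, and C7 carries the ester carbonyl. In the product, C3-C2 and C7-C6 have formed, C4-C5 has risen to a double bond, and C7-C3, C2-C4 and C5-C6 have dropped to single bonds.

What is the squaramide for? The forecaster reasoned that it would act through its two nitrogen-hydrogen groups, which should clasp the ester carbonyl oxygen and withdraw electron density from the alkene. The electron-poor aryl group on the ester oxygen should add to this, with its para cyano group making the alkene more electrophilic. And the phenyl group on C3? The forecaster expected it to make the alkene less reactive than a simple acrylate, since its conjugation with the alkene would be partly lost. The forecaster reasoned that the attractive contacts among the three partners would count in the reference, so no apparent gain would come from them. The forecaster judged that activation by the squaramide should take part of the barrier away.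

What about the two forming bonds? The forecaster expected them to differ at the transition state. The ester group should polarise the alkene and make C3 the electrophilic end, so C3-C2 should be the shorter of the two. Charge should build up on the ester as an enolate-like unit, and the squaramide should stabilise it, which would increase the difference. The phenyl group on C3 might moderate this, but the forecaster still expected C3-C2 to be the shorter bond.

Now for the calculation. The drawing shows a Diels-Alder reaction of an unsaturated carbonyl compound with a squaramide beside it. Behind both geometries and energies stands a neural network potential named OrbMol v2. The potential mimics ωB97M-V with def2-TZVPD. Geometries and energies both include a correction from a small network trained on similar steps at the potential's target DFT level. Counting starts at the minimum at the start of the path, with gas-phase electronic energy; at the reactant end the molecules lie together as a single complex.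

How high is the climb? The computed step has a 19.8 kcal/mol barrier. The blind forecast of 19.0 kcal/mol for the barrier was 0.8 kcal/mol too low. And the balance of the whole step? Here you read an energy of reaction of -19.0 kcal/mol from start to end of the path, with the products together as one complex. Only one starting conformer and arrangement of the partners was followed.

Turn now to the geometry, and take the product as your yardstick: it has C3-C2 measuring 1.57 Å at the path's end and C7-C6 at 1.58 Å in the path's last minimum. Bond orders are of Wiberg's kind, computed with GFN2-xTB. Between the alkene carbons, the saddle point has C7-C3 with a bond order of 1.40 at the transition state. Inside the cyclopentadiene you find C2-C4 with a bond order of 1.43, C4-C5 with a bond order of 1.40 and C5-C6 with a bond order of 1.48. The forming bonds show C3-C2 with a bond order of 0.36 and C7-C6 with a bond order of 0.26.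

What are the distances in that same structure? The computed geometry has C3-C2 of length 2.13 Å in the transition state. The guess of 2.08 Å for C3-C2 lay 0.05 Å too short. Its partner bond comes out as C7-C6 at 2.30 Å in the transition structure. The guess of 2.50 Å for C7-C6 lay 0.20 Å too long. The carbonyl group on the alkene lies away from the diene (exo), and the other approach is not told here.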